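The part that moves is the saturated ring hanging off the quinoline in this amide: `c1cc2c(cc1NC(=O)c1ccc(c(c1)F)F)c(cc([N:5]1[CH2:2][CH2:3][N:1]([CH2:7]C)[CH2:6][CH2:4]1)n2)C`. The atoms C3-C2-N5-C4-C6-N1 run round that ring, with the bonded pairs C2-C3 and C4-C6 as its sides. N5 is bonded to the quinoline at the carbon beside the ring nitrogen, and N1 carries an ethyl group through C7. The quinoline also bears a methyl group and, on its far ring, an amide leading to a difluorobenzoyl group. The step is a piperazine ring moving out of its chair. The chair is the one in which C7 on N1 is axial. OrbMol v2 (a neural network potential) gave energies and coordinates.

A forecaster saw only the drawing and the motion and began with the ethyl group. The forecaster took the starting chair to be already strained, with C7 axial on N1 and pressing against axial hydrogens across the ring. Leaving the chair looked like relief, as a twist-boat let the ethyl group splay away, and that was expected to pull down both the barrier and the end energy against an ordinary ring of this kind. N5 seemed almost flat, its electrons drawn into the quinoline, and the forecaster judged the torsions about it soft. The methyl, amide and difluorobenzoyl parts were set aside as remote spectators. From the usual cost of taking a saturated ring with a pair of nitrogens out of its chair, the forecaster subtracted the axial relief and the softness at N5, and placed the twist-boat well above the best chair but not as far above this axial start.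

The ring sets out as a chair and finishes as a twist-boat. The scale is gas-phase electronic energy, from the first minimum, where nothing else is named. The path crosses a saddle point 5.2 kcal/mol above the start in electronic energy. The path was followed from one starting conformer. Set against the forecast, on the barrier in electronic energy the forecaster gave 9.0 kcal/mol, which is 3.8 kcal/mol too high. The calculation gives 5.8 kcal/mol as the free energy of activation at 298 K (low modes after Grimme). The step ends 3.9 kcal/mol above its start in electronic energy. In free energy at 298 K the end lies at 4.0 kcal/mol against the start. The guess for the end minus the start in electronic energy, 3.5 kcal/mol, turned out 0.4 kcal/mol too low. The calculation leaves 1.3 kcal/mol in electronic energy for the reverse step.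

Now the geometry along the path. The total of the bond angles around N5 reads 359° at the top of the barrier, against about 350° in the chair and about 360° in the twist-boat. The total pucker of the ring reads 0.62 Å at the top of the barrier, against 0.53 Å in the chair and 0.73 Å in the twist-boat. In the chair the sum of the three bond angles at N1 is about 335°, at the top of the barrier 335°, in the twist-boat about 335°. The potential stands in for ωB97M-V/def2-TZVPD. This note stays with the path drawn here. Other ways out of this chair, and the other chair, were not computed. Whether this chair is the lower of the two was not computed.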